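A: Two rival paths leave one four-membered skeleton: `CO[C@H:2]1[CH:5]=[C:6](c2ccccn2)[C:8]1=O>>CO/[CH:2]=[CH:5]\[C:6](c1ccccn1)=[C:8]=O` is the Z-alkene path, and `CO[C@@H:2]1[CH:5]=[C:6](c2ccccn2)[C:8]1=O>>CO/[CH:2]=[CH:5]/[C:6](c1ccccn1)=[C:8]=O` is the E-alkene path. The two reactants are drawn as mirror images, with opposite marks at C2, but either enantiomer can take either path.

B: Read the reactant for me, atom by atom.

A: C8 is the ketone carbon. It is bonded to C2, which bears the methoxy group, and to C6, which bears the pyridine ring. C5 links C2 to C6 and is drawn double to C6. The ring has four atoms.

B: Which bond goes?

A: In both paths C8-C2 breaks and the ring opens. C2 keeps its hydrogen, its methoxy group and C5, while C8 keeps its oxygen and C6.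

B: What becomes of the remaining chain?

A: One convention for the bonds: bond orders are Wiberg bond orders in the IAO basis, at B3LYP-D3(BJ)/def2-SVP. As drawn, C8-C6 rises to a double bond, C5-C2 rises to a double bond, and C6-C5 drops to a single bond. C8 ends with double bonds to oxygen and to C6, and the pyridine ring stays on C6.

B: Then the bond changes are shared. What separates the paths?

A: Their names. Across the C5-C2 double bond, the methoxy group and the rest of the chain stand Z on one path and E on the other.

B: That leaves three questions. How stretched is C8-C2 at each saddle point? How high is each barrier? Does the Z or E arrangement show in the reaction energy?

A: Geometry comes next. The optimised saddle point on the first path shows C8-C2 measuring 2.07 Å at the Z-alkene transition state. Its counterpart on the second path shows C8-C2 measuring 2.07 Å at the E-alkene transition state.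

B: Now the heights, both from the common zero.

A: One convention for the energies: what follows is electronic energy at ωB97M-V/def2-TZVP on geometries from B3LYP-D3(BJ)/def2-SVP in the gas phase wherever nothing else is named, with each barrier counted from the reactant at its lowest located minimum. In the calculation, going from the Z-alkene path to the E-alkene path lowers the barrier in electronic energy above the reactant at its lowest located minimum at ωB97M-V/def2-TZVP//B3LYP-D3(BJ)/def2-SVP in the gas phase by 13.2 kcal/mol, from 38.5 kcal/mol to 25.3 kcal/mol.

B: What is the verdict on the two paths?

A: The E-alkene path is favoured over the Z-alkene path, of the paths computed.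

B: Where do the two transition states stand along their paths?

A: The transition state is central in both paths. Setting the breaking bond side by side, C8-C2 at the Z-alkene transition state, 2.07 Å, and that bond at the E-alkene transition state, 2.07 Å, are about the same.

B: And the two products, each measured from its reactant?

A: Computed for both ends of each path, the reaction energy in electronic energy between the reactant and the product, each at its lowest located minimum at ωB97M-V/def2-TZVP//B3LYP-D3(BJ)/def2-SVP in the gas phase on the Z-alkene path, -3.4 kcal/mol, and that on the E-alkene path, -3.9 kcal/mol, are about the same.

B: What do the barriers look like at the level used for the geometries?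

A: There, the barrier in electronic energy above the reactant at its lowest located minimum at B3LYP-D3(BJ)/def2-SVP in the gas phase on the E-alkene path, 20.9 kcal/mol, is lower than that on the Z-alkene path, 33.7 kcal/mol.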